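The structures as drawn: `N#C[C:2]#[N+:5][O-:3].CC/[CH:7]=[CH:9]/[N+](=O)[O-]>>CC[C@@H:7]1[O:3][N:5]=[C:2](C#N)[C@H:9]1[N+](=O)[O-]`.

The step drawn here, read from left to right, is a 1,3-dipolar cycloaddition of a nitrile oxide to an alkene.

What sits on the reacting atoms of the nitrile oxide `N#C[C:2]#[N+:5][O-:3]`? C2 carries a cyano group and is bonded to N5 by a triple bond. N5 bears a formal positive charge, and O3, bonded to N5, bears a formal negative charge.

What sits on the reacting atoms of the alkene `CC/[CH:7]=[CH:9]/[N+](=O)[O-]`? C7 and C9 are joined by a double bond, and each holds one hydrogen. C7 carries an ethyl group and C9 carries a nitro group.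

Which bonds change? Two bonds form: C2-C9 joins the cyano-bearing carbon to the nitro-bearing carbon, and O3-C7 joins the oxygen to the ethyl-bearing carbon. C9-C7 drops to a single bond. C2-N5 is drawn triple in the nitrile oxide and double in the product.

What does the product `CC[C@@H:7]1[O:3][N:5]=[C:2](C#N)[C@H:9]1[N+](=O)[O-]` contain? Its five-membered ring is made up of C7, O3, N5, C2 and C9. The formal charges on N5 and O3 are gone, and C7 and C9 are stereocentres.

Each barrier stands above the separated molecules; the structures are the gas-phase ones throughout, and a solvent model is laid on them in single-point calculations; barriers are told in electronic energy, at B3LYP-D3(BJ)/def2-SVP. This step has a barrier of 10.8 kcal/mol in the gas phase and one of 11.4 kcal/mol in a conductor-like polarizable continuum model of toluene: a change of +0.6 kcal/mol. Taking the 1,540 counted steps of the class together, the barrier shifts by a median of +0.9 kcal/mol, in eight of ten steps by +0.5 kcal/mol to +1.5 kcal/mol; this step belongs to those counted and lies within that span. Turning to a further step of this class, to get the barrier in the conductor-like model of toluene, add 0.9 kcal/mol to the one in the gas phase; the margin on that is 0.6 kcal/mol (so far does the span reach from its median); such a margin leaves the continuum model's own error aside; with 0.6 kcal/mol of margin on 0.9 kcal/mol, eight cases of ten share the sign of the shift, while its size runs from +0.5 kcal/mol to +1.5 kcal/mol. On the present step 10.8 kcal/mol plus 0.9 kcal/mol comes out at 11.7 kcal/mol; the barrier computed in the conductor-like model of toluene is 11.4 kcal/mol; the two lie 0.3 kcal/mol apart, inside the margin; had nothing been added, 0.6 kcal/mol would lie between the two.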